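Reading `FC(F)(F)[C:4]#[N+:1][O-:6].COC(=O)[C:5]#[C:2]C(F)(F)F>>COC(=O)[c:5]1[c:4](C(F)(F)F)[n:1][o:6][c:2]1C(F)(F)F`, two bonds have to be made, C4-C5 and O6-C2, and no pair of bonded atoms comes apart. The step drawn here, read from left to right, is a 1,3-dipolar cycloaddition of a nitrile oxide to an alkyne. The nitrile oxide `[O-:6][N+:1]#[C:4]C(F)(F)F` is a chain of three reacting atoms, C4, N1 and O6. C4 and N1 share a triple bond, N1 carries a positive formal charge and O6 a negative one. C4, at one end of this chain, bears a trifluoromethyl group, and O6, at the other end, bears no substituent. The alkyne `COC(=O)[C:5]#[C:2]C(F)(F)F` has its triple bond between C5 and C2. C5 bears a methyl ester group, attached through the carbonyl carbon, and C2 bears a second trifluoromethyl group. None of the carbons C4, C5 and C2 carries a hydrogen. The drawing fixes the orientation of the addition: the carbon with the ester group bonds to the carbon of the nitrile oxide, and the carbon with the trifluoromethyl group bonds to the oxygen. The product `COC(=O)[c:5]1[c:4](C(F)(F)F)[n:1][o:6][c:2]1C(F)(F)F` is an isoxazole, a five-membered ring that runs C4, N1, O6, C2, C5 and carries no formal charges. In a drawing with localised bonds, C4-N1 and C5-C2 are each double in this ring. The ester group stands on C5, between the two carbons that bear trifluoromethyl groups. Every barrier here is an electronic energy at B3LYP-D3(BJ)/def2-SVP; the zero of every barrier is the separated molecules; nothing was optimised in a solvent model: the gas-phase geometries are kept, and the energy in such a model is computed on them as they are. For this step the calculation gives a barrier of 6.0 kcal/mol in the gas phase and of 7.2 kcal/mol in a conductor-like polarizable continuum model of acetonitrile, and the shift is +1.2 kcal/mol. Across the 285 steps counted in this class, the barrier shifts by a median of +2.0 kcal/mol, in eight of ten steps by +1.1 kcal/mol to +2.9 kcal/mol; this step, itself counted, lies within that span. If a further step of this class is in question, the estimate of the barrier in the conductor-like model of acetonitrile is the value in the gas phase plus 2.0 kcal/mol; the margin on that is 0.9 kcal/mol, the farthest that the span runs from its median; what the margin covers is the shift's spread among the counted steps, not a model's error. Worked through for this step, 6.0 kcal/mol plus 2.0 kcal/mol equals 8.0 kcal/mol, and the calculation in the conductor-like model of acetonitrile has 7.2 kcal/mol, so that 0.8 kcal/mol lies between the two, inside the margin; the barrier in the gas phase, left as it is, lies 1.2 kcal/mol from the value computed in the conductor-like model of acetonitrile.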